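Start with the reaction as drawn: `C/[C:4]([CH3:6])=[C:1](C)/[CH:5]=[N:9]/c1cccnc1>>C[C:4](=[CH2:6])/[C:1](C)=[CH:5]\[NH:9]c1cccnc1`. On the left, C5 carries one hydrogen and links the imine nitrogen N9 to C1. N9 bears a pyridine ring, six-membered and joined through a carbon; its ring nitrogen stands one carbon removed from that point of attachment and belongs to none of the bonds that change. C1 carries a methyl group. C4, at the other end of the carbon-carbon double bond, carries two methyl groups, and the carbon of one of them, C6, holds the hydrogen H6. On the right, the former H6 stands on N9, C6 has become a methylene end on C4, and the methyl groups on C1 and C4 remain in place. H6-N9 forms and H6-C6 breaks. In the same step, C6-C4 and C1-C5 each rise to a double bond, while C4-C1 and C5-N9 each drop to a single bond. The step drawn here, read from left to right, is a [1,5] sigmatropic shift of hydrogen from a methyl group, cis to the imine carbon and facing the lone pair of nitrogen, to the nitrogen of a 1-azadiene, giving a dienamine.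

The saddle point and the minima on both sides were optimised at B3LYP-D3(BJ)/def2-SVP in the gas phase, and each further level below is a single point on those geometries. Three questions stand open. How high is the saddle point above the reactant at the level of the optimisation? What do the single points give on the same structures? How far does each of them lie from the level of the optimisation? What follows is electronic energy at B3LYP-D3(BJ)/def2-SVP in the gas phase, with each barrier counted from the reactant at its lowest located minimum, wherever nothing else is named.

For the level of the optimisation itself, the calculation finds a barrier that comes to 26.5 kcal/mol above the reactant at its lowest located minimum, in electronic energy at B3LYP-D3(BJ)/def2-SVP in the gas phase. The opening single point keeps the basis set of the optimisation and yields a barrier that comes to 27.3 kcal/mol above the reactant at its lowest located minimum, in electronic energy at B3LYP/def2-SVP//B3LYP-D3(BJ)/def2-SVP in the gas phase. Two single points then share a functional and differ in basis set. The first of this pair returns a barrier that comes to 30.4 kcal/mol above the reactant at its lowest located minimum, in electronic energy at M06-2X/6-311+G(d,p)//B3LYP-D3(BJ)/def2-SVP in the gas phase. Its partner gives a barrier that comes to 30.6 kcal/mol above the reactant at its lowest located minimum, in electronic energy at M06-2X/def2-TZVP//B3LYP-D3(BJ)/def2-SVP in the gas phase. The series closes with a barrier that comes to 30.3 kcal/mol above the reactant at its lowest located minimum, in electronic energy at ωB97X-D/def2-TZVP//B3LYP-D3(BJ)/def2-SVP in the gas phase.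

Now the dienamine `C=C(C)/C(C)=C\Nc1cccnc1` and its place relative to the reactant, level by level in the same order. The level of the optimisation returns a reaction energy of 2.9 kcal/mol between the reactant and the product, each at its lowest located minimum, in electronic energy at B3LYP-D3(BJ)/def2-SVP in the gas phase. The opening single point yields a reaction energy of 3.5 kcal/mol between the reactant and the product, each at its lowest located minimum, in electronic energy at B3LYP/def2-SVP//B3LYP-D3(BJ)/def2-SVP in the gas phase. The pair brings a reaction energy of 3.3 kcal/mol between the reactant and the product, each at its lowest located minimum, in electronic energy at M06-2X/6-311+G(d,p)//B3LYP-D3(BJ)/def2-SVP in the gas phase, and then a reaction energy of 2.7 kcal/mol between the reactant and the product, each at its lowest located minimum, in electronic energy at M06-2X/def2-TZVP//B3LYP-D3(BJ)/def2-SVP in the gas phase. The series closes with a reaction energy of 3.5 kcal/mol between the reactant and the product, each at its lowest located minimum, in electronic energy at ωB97X-D/def2-TZVP//B3LYP-D3(BJ)/def2-SVP in the gas phase.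

That leaves the third question, taken for the barrier alone and in the same order. For the opening single point, going from B3LYP-D3(BJ)/def2-SVP to B3LYP/def2-SVP//B3LYP-D3(BJ)/def2-SVP, in electronic energy in the gas phase, moves the barrier, counted from the reactant at its lowest located minimum, by 0.8 kcal/mol: the two values count as about the same. Turning to the pair, going from B3LYP-D3(BJ)/def2-SVP to M06-2X/6-311+G(d,p)//B3LYP-D3(BJ)/def2-SVP, in electronic energy in the gas phase, raises the barrier, counted from the reactant at its lowest located minimum, by 3.9 kcal/mol. For its second member, going from B3LYP-D3(BJ)/def2-SVP to M06-2X/def2-TZVP//B3LYP-D3(BJ)/def2-SVP, in electronic energy in the gas phase, raises the barrier, counted from the reactant at its lowest located minimum, by 4.1 kcal/mol. At the end of the series, going from B3LYP-D3(BJ)/def2-SVP to ωB97X-D/def2-TZVP//B3LYP-D3(BJ)/def2-SVP, in electronic energy in the gas phase, raises the barrier, counted from the reactant at its lowest located minimum, by 3.8 kcal/mol.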